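How high is the barrier for swinging this amide over? That is the question for today, and the drawing comes first. `[cH:4]1[c:7]([NH:2][C:3](=[O:6])[CH3:5])c(Oc2c(C)cc(cc2C)C#N)nc(n1)Nc1ccc(C#N)cc1` The neural network potential OrbMol v2 produced both geometries and energies. Start at the labels. An acetyl group sits on N2: C3 carries the carbonyl oxygen O6 and the methyl carbon C5. N2 also holds H2 and the ring carbon C7 of a pyrimidine. What happens here is a turn about the bond from carbon to nitrogen in an N-aryl amide. Now the neighbours. On one side of C7 lies C4, which bears a hydrogen; on the other lies the ring carbon holding an ether oxygen. That oxygen leads to a benzene ring with a methyl group on each side of the oxygen and a nitrile opposite it. Further around the pyrimidine, an amine link reaches a cyanophenyl ring. C7 and H2 trade places: C7 is on the side of O6 in the form it leaves, H2 in the form it reaches. The drawing leaves several things open. Which path do H2 and the pyrimidine take past O6? Does C3-N2 stretch on the way up? Does N2 stay flat or fold? Does the pyrimidine sit still about N2-C7? The potential was trained to match ωB97M-V in def2-TZVPD. Shape first, point by point. At the saddle point both groups on N2 lean toward O6, one on each face of the carbonyl plane. The dihedral angle O6-C3-N2-H2 goes from about -170° through 49° at the saddle point to about -10°. At the saddle point the dihedral angle O6-C3-N2-C7 comes to -73°; it is about -10° in the form it leaves and about -170° in the form it reaches. C3-N2 moves from 1.38 Å through 1.46 Å at the saddle point to 1.38 Å. C3-C5 passes from 1.51 Å in the form it leaves to 1.50 Å at the saddle and to 1.51 Å in the form it reaches. The sum of the three bond angles at N2 goes from 358° in the form it leaves to about 335° at the saddle point and to 357° in the form it reaches. A turn about N2-C7 comes with the motion: the departure from flat about N2-C7 passes from about 65° through about 35° at the transition state to about 75°. Now the energies. Barriers count from the starting minimum, as gas-phase electronic energy. Getting over the top takes a 15.7 kcal/mol barrier. One initial conformer stands behind the barrier. Counted from the start, the final form is 1.8 kcal/mol higher. That leaves 13.9 kcal/mol for the reverse step. Just one of the two ways over the top was computed.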